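What has to be made and broken here? Look at `CC(C)(C)[C:3]#[N+:8][N-:1]C.Cl[C:9]#[CH:2]>>CC(C)(C)[c:3]1[n:8][n:1](C)[cH:2][c:9]1Cl`. Two bonds have to be made, C3-C9 and N1-C2, and no bond is broken outright: C3-N8 and C9-C2 stay in place as drawn, each going from a triple bond to a double bond of the ring.

Now read the two molecules. The first is a chain of three heavy atoms, C3, N8 and N1. C3 carries the tert-butyl group and is joined by a triple bond to N8, which bears a formal plus charge. N8 is singly bonded to N1, which bears a formal minus charge and carries the methyl group. The second molecule is chloroacetylene: C9 carries the chlorine, C2 carries the hydrogen, and a triple bond joins them.

What do you see at the ends of the chain? Two atoms, C3 and N1, each of which has to take up one new partner. Which end of the alkyne goes where? The reaction as drawn tells you: C3 meets C9, the chlorine-bearing carbon, and N1 meets C2, the hydrogen-bearing carbon.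

Count round the product and you pass C3, N8, N1, C2, C9 and back to C3: a five-membered ring with three carbons and two nitrogens. The nitrogen-nitrogen bond stays in that ring, and each substituent stays on its own atom. The tert-butyl group on C3 and the chlorine on C9 therefore stand on neighbouring ring atoms, and so do the methyl group on N1 and the hydrogen on C2. The formal charges of the chain are gone: the product as drawn is neutral at every atom.

What does it cost to get from these two molecules to that ring? Energies are electronic, at B3LYP-D3(BJ)/def2-SVP; the barrier is counted from the complex of the two partners; each number in a solvent rests on single points at the gas-phase geometries and is set against the gas phase; 0.5 kcal/mol or less counts as about the same. For closing this ring, the calculation finds a barrier of 10.1 kcal/mol in the gas phase. Acetonitrile lowers the barrier by 0.8 kcal/mol in the conductor-like model and lowers it by 1.1 kcal/mol in SMD. Toluene lowers the barrier by 0.4 kcal/mol in the conductor-like model and lowers it by 0.3 kcal/mol in SMD: both count as about the same as in the gas phase. In the conductor-like model the barrier comes out about the same in acetonitrile and in toluene: 0.4 kcal/mol apart. By charge is meant the IAO charge. The labelled atoms are C3, N8 and N1 of the chain and C9 and C2 of the alkyne, and at them C3-C9 and N1-C2 form and C3-N8 and C9-C2 go from triple bonds to double bonds of the ring. Signs aside, the labelled atoms bear 0.16 e less charge at the transition state than at the reactant end of the path. In every 100 steps computed alike whose labelled atoms bear over 0.10 e less charge, signs aside, at the transition state, acetonitrile in the conductor-like model lowers the barrier in 31, raises it in 33 and leaves it about the same in 36: this step belongs to the 31 with the lower barrier; in SMD acetonitrile lowers this step's barrier.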